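`[H]/N=[CH:6]/[CH2:2][C:8](=O)O`

A: Begin with the ring in which the bonds change: at the saddle point the reacting atoms C6, H6, C8 and C2 form a ring of four atoms. The reactant is `[H]/N=[CH:6]/[CH2:2][C:8](=O)O`.

B: Read me the connectivity. Which atom carries what?

A: C6 is the imine carbon and bears H6. C2 is the methylene carbon between C6 and C8. C8 is the carbon of the carboxylic acid group.

B: And the products?

A: `[CH2:2]=[C:6]=N` and `O=[CH:8]O`. C2-C8 breaks and the acid carbon departs. C6-H6 breaks, and C8-H6 forms, which hands the hydrogen to the departing carbon. C2-C6 rises to a double bond in the same step.

B: Two bonds break and one forms, then, all within that small ring. How high is the barrier, and how does the number differ from one level of theory to another?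

A: The convention comes before any number: barriers are counted from the minimum at the reactant end of the path; unless something else is named they are given in electronic energy, in the gas phase, at B3LYP-D3(BJ)/def2-SVP. The saddle point and both minima were optimised there, and the other levels are single points on those structures.

B: Start with the level of the geometries.

A: The calculation finds a barrier in electronic energy above the minimum at the reactant end of the path at B3LYP-D3(BJ)/def2-SVP in the gas phase that comes to 90.5 kcal/mol. For the change across the step it returns a 27.1 kcal/mol reaction energy in electronic energy between the minima at the two ends of the path at B3LYP-D3(BJ)/def2-SVP in the gas phase.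

B: Next level, then. What comes out for the barrier?

A: There we have a barrier in electronic energy above the minimum at the reactant end of the path at M06-2X/def2-TZVP//B3LYP-D3(BJ)/def2-SVP in the gas phase that comes to 92.2 kcal/mol. As for the shift, set against B3LYP-D3(BJ)/def2-SVP, M06-2X/def2-TZVP//B3LYP-D3(BJ)/def2-SVP raises the barrier, counted from the minimum at the reactant end of the path, by 1.7 kcal/mol, both in electronic energy in the gas phase.

B: And between the two ends of the path?

A: The computed value is a 27.3 kcal/mol reaction energy in electronic energy between the minima at the two ends of the path at M06-2X/def2-TZVP//B3LYP-D3(BJ)/def2-SVP in the gas phase.

B: One level remains. Give me its reaction energy, then its barrier.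

A: The single points yield a 28.5 kcal/mol reaction energy in electronic energy between the minima at the two ends of the path at ωB97M-V/def2-TZVP//B3LYP-D3(BJ)/def2-SVP in the gas phase. The climb to the saddle point comes out as a barrier in electronic energy above the minimum at the reactant end of the path at ωB97M-V/def2-TZVP//B3LYP-D3(BJ)/def2-SVP in the gas phase that comes to 92.6 kcal/mol.

B: And the shift against the level of the geometries?

A: For this last level, set against B3LYP-D3(BJ)/def2-SVP, ωB97M-V/def2-TZVP//B3LYP-D3(BJ)/def2-SVP raises the barrier, counted from the minimum at the reactant end of the path, by 2.1 kcal/mol, both in electronic energy in the gas phase.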